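`C[C:1]#[N+:5][N-:2]c1ccccc1.C[C:9]#[C:6]C=O`

Two bonds have to be made: C1-C9 forms and N2-C6 forms. No bond of either partner is broken outright. The partners are `C[C:1]#[N+:5][N-:2]c1ccccc1` and `C[C:9]#[C:6]C=O`, and the product is `C[c:1]1[n:5][n:2](-c2ccccc2)[c:6](C=O)[c:9]1C`.

In the first partner C1 bears a methyl group and is drawn with a triple bond to N5, which carries the formal positive charge. N5 is joined to N2, which carries the formal negative charge and the phenyl ring. In the second partner C9 bears a methyl group and is drawn with a triple bond to C6, which bears the aldehyde group. C1 and N2 are the two ends of a chain of three atoms, and C9 and C6 are neighbours, so the two new bonds close a ring of five members. In the product this ring runs through C1, N5, N2, C6 and C9. The phenyl ring stays on N2, the aldehyde group stays on C6, and the two methyl groups end up on the adjacent ring carbons C1 and C9. Both triple bonds of the reactants are gone in the drawn product.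

The drawing leaves three things open. Where on the path does the transition state lie? How high is the barrier? Do the two new bonds close together, or one after the other?

Two conventions are needed for the answers. For the energies, barriers are counted from the complex of the two partners; unless something else is named they are given in electronic energy, in the gas phase, at B3LYP-D3(BJ)/def2-SVP. For the extent of bonding, the bond orders are of Wiberg's kind, in the IAO basis.

On the location, the transition state comes at 14% of the stretch of the path in which the bonds change. The calculation finds a barrier of 6.2 kcal/mol in electronic energy above the complex of the two partners at B3LYP-D3(BJ)/def2-SVP in the gas phase. A single-point energy on the same geometries yields a barrier of 9.1 kcal/mol in electronic energy above the complex of the two partners at ωB97M-V/def2-TZVP//B3LYP-D3(BJ)/def2-SVP in the gas phase.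

Beyond the saddle point the things to look at are the two distances between the partners, one at the carbon end and one at the nitrogen end of the three-atom chain, each with its bond order. For these, at 26% of the stretch of the path in which the bonds change the electronic energy at B3LYP-D3(BJ)/def2-SVP in the gas phase is 2.5 kcal/mol above the complex of the two partners, with C1-C9 at 1.96 Å (bond order 0.54), N2-C6 at 2.59 Å (0.20).

The next thing to look at is the nitrogen end, where N2 and the carbon that bears the aldehyde group are still to be joined. The carbon end can be read beside it, and the energy shows where the system then stands relative to the complex. Further toward the product, at 74% of that stretch the energy is -38.6 kcal/mol, with C1-C9 at 1.49 Å (bond order 1.06), N2-C6 at 1.87 Å (0.75).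

There remains the question of sequence, which is settled by following each bond order over the whole path. For the carbon end, C1-C9 reaches half of its change at 31% of the stretch of the path in which the bonds change. For the nitrogen end, N2-C6 reaches half of its change at 66% of that stretch. As for the sequence, along the path N2-C6 lags behind C1-C9.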